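Which bonds have to change in `CO[C:1]1=[CH:6][C@@H:9](C[Si](C)(C)C)[C:8]1=O>>CO[C:1](/[CH:6]=[CH:9]/C[Si](C)(C)C)=[C:8]=O`, and how high is the barrier to that change?

Start with the bonds. C8-C9 breaks, and it is the one bond lost outright. C8-C1 rises to a double bond. C6-C9 rises to a double bond. C1-C6 drops to a single bond. Notice that no new connection forms between atoms that were apart: the other three bonds join neighbours that are already linked in the reactant, and they change in order alone.

Now read the reactant with those changes in mind. It is a four-membered ring made of C1, C6, C9 and C8. C8 is the ketone carbon and carries the doubly bonded oxygen. C1 bears the methoxy group and is tied by the ring double bond to C6, which holds one hydrogen. C9 is the saturated ring carbon: it holds one hydrogen and the trimethylsilylmethyl group, and it is the stereocentre of the molecule.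

Then read the product. The ring is gone, and the carbons now run as an open chain: C8, C1, C6, C9. C8 has become the central carbon of a ketene, doubly bonded to both C1 and its oxygen. C1 keeps the methoxy group. The stereocentre has vanished, and the new alkene is drawn trans, with C1 and the silicon-bearing methylene on opposite sides.

In arrow terms, two electron pairs move: one from the ring bond between C8 and C9 into the link between C6 and C9, the other from the ring double bond into the link between C1 and C8. One molecule opens, with nothing added and nothing lost.

Energies are electronic, at B3LYP-D3(BJ)/def2-SVP; the barrier is counted from the minimum at the reactant end of the path; each number in a solvent rests on single points at the gas-phase geometries and is set against the gas phase; 0.5 kcal/mol or less counts as about the same. The calculation finds a barrier of 27.1 kcal/mol in the gas phase for this ring opening. In the conductor-like model acetonitrile raises the barrier by 0.2 kcal/mol and toluene raises it by 0.1 kcal/mol: both count as about the same as in the gas phase. In SMD acetonitrile raises the barrier by 0.7 kcal/mol and toluene raises it by 0.6 kcal/mol. The conductor-like model and SMD lie within 0.5 kcal/mol of each other in the barrier, for each solvent. Charges are IAO charges. The labelled atoms are C1, C6, C8 and C9, the carbons of the ring as drawn in the reactant, and the bonds that change at them are C8-C9, C8-C1, C6-C9 and C1-C6. The labelled atoms bear about as much charge, whatever its sign, at the transition state as at the reactant end of the path. Take 100 steps computed alike whose labelled atoms bear about as much charge, signs aside, at the transition state: acetonitrile in the conductor-like model lowers the barrier in 48 of them, leaves it about the same in 35 and raises it in 17; this step is among the 35 with about the same barrier; in SMD acetonitrile raises this step's barrier.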